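On seeing the structures, the forecaster thought of the four-membered ring: `CCOC(=O)[C:8]1=[CH:6][C:5](=O)[C@H:1]1F>>CCOC(=O)/[C:8]([CH:6]=[C:5]=O)=[CH:1]\F`. As drawn, from left to right, this step is an electrocyclic ring opening of a cyclobutenone to a vinylketene. What has to be known before anything else is what the drawing itself fixes. The ring holds C1, C5, C6 and C8. C5 carries the ketone oxygen, C1 the fluorine and C8 the ester group. C5-C1 breaks, and it is the one bond drawn as breaking. C8-C1 rises to a double bond and C6-C8 drops to a single bond, while C5-C6 gains double-bond character and C5 ends as the central carbon of the ketene.

Which of these groups should matter to the height of the barrier? The forecaster reasoned that the fluorine on C1 would rotate outward from the breaking bond. Its lone pairs should then avoid repulsive overlap and donate into the developing system. The forecaster thought the ester group on C8 would add some stabilisation through conjugation with the new system. It reasoned that the ketone oxygen on C5 would weaken the ring bond to C1. The forecaster concluded that all three effects should ease the opening, and it inferred a single figure for the barrier from them. What of the saddle point itself? The forecaster expected C5-C1 to be substantially stretched there yet still short of broken. It pictured the rotation of the fluorine as partway done, and it expected the transition state to stand in the middle of the path.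

How high is the barrier, and what separates the two sides? What follows is electronic energy at ωB97M-V/def2-TZVP on geometries from B3LYP-D3(BJ)/def2-SVP in the gas phase wherever nothing else is named, with each barrier counted from the reactant at its lowest located minimum. The balance between the two sides comes to a reaction energy of -2.9 kcal/mol in electronic energy between the separate, relaxed molecules of the two sides at ωB97M-V/def2-TZVP//B3LYP-D3(BJ)/def2-SVP in the gas phase. Can one functional be trusted alone? A sceptic wants several side by side. With the saddle point and the minima on both sides kept as optimised at B3LYP-D3(BJ)/def2-SVP, the barrier in electronic energy above the reactant at its lowest located minimum in the gas phase comes to 21.9 kcal/mol at B3LYP-D3(BJ)/def2-SVP, 21.6 kcal/mol at B3LYP-D3(BJ)/def2-TZVP, 24.2 kcal/mol at PBE0-D3(BJ)/def2-SVP, 26.8 kcal/mol at ωB97X-D/def2-SVP and 26.0 kcal/mol at ωB97M-V/def2-TZVP. The blind forecast of 26.0 kcal/mol for the barrier in electronic energy above the reactant at its lowest located minimum at ωB97M-V/def2-TZVP//B3LYP-D3(BJ)/def2-SVP in the gas phase was exactly right, which counts as a hit.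

Does the surrounding medium disturb that height? Two continuum media offer a check. Going from the gas phase to the SMD (solvation model based on density) continuum model of acetonitrile at B3LYP-D3(BJ)/def2-SVP, in electronic energy, raises the barrier, counted from the reactant at its lowest located minimum, by 2.2 kcal/mol. Going from the gas phase to the SMD (solvation model based on density) continuum model of toluene at B3LYP-D3(BJ)/def2-SVP, in electronic energy, raises the barrier, counted from the reactant at its lowest located minimum, by 1.6 kcal/mol.

The next thing to pin down is the length of the breaking bond. The optimised structures have a C5-C1 distance of 1.57 Å at the reactant end of the path and a C5-C1 distance of 2.08 Å at the transition state. The forecast of 2.12 Å for C5-C1 was 0.04 Å too long, which counts as a hit.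

A distance alone leaves open how much bonding remains, and that calls for a second measure. The charges are IAO charges and the bond orders are of Wiberg's kind, in the IAO basis, at B3LYP-D3(BJ)/def2-SVP. What of the atoms at the two ends of the breaking bond? The calculation places 0.36 e on C5 at the reactant end of the path and 0.37 e on C5 at the transition state. At the partner atom come 0.13 e on C1 at the reactant end of the path and 0.09 e on C1 at the transition state.

How much of the breaking bond survives at the saddle point? The optimised structure has a C5-C1 bond order of 0.42, and C5-C1 has made 56% of its change in bond order. And the three bonds around it? The saddle point shows a C5-C6 bond order of 1.32, a C8-C1 bond order of 1.28 and a C6-C8 bond order of 1.40. Is there any hidden intermediate along the way? The path has a single stage. Where, then, does the saddle point stand on the path? The blind forecast that the transition state would be central holds: this is a central transition state.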